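Begin with the drawn structures. In `c1ccc([CH:5]=[N+:3]=[N-:7])cc1` the carbon C5 bears a phenyl group and a hydrogen and is joined to N3, which is joined to the terminal nitrogen N7. In `C1[CH:8]=[CH:2]1` the carbons C8 and C2 share a double bond inside a ring of three carbons, with a methylene group as the third member. In the product `c1ccc([C@@H:5]2[N:3]=[N:7][C@H:2]3C[C@@H:8]23)cc1` the bond C5-C8 forms and the bond N7-C2 forms. C8-C2 and C5-N3 each drop to a single bond.

What would one expect from these structures alone? The forecaster reasoned that the phenyl group on the dipole carbon would steady the dipole and make the climb somewhat harder. It reasoned that turning the two olefinic carbons of the small ring into tetrahedral centres should ease both the climb and the descent. The forecaster concluded that the barrier should lie below that of an ordinary alkene. The energy released was expected to combine the trade of a pi bond and a diazo unit for two sigma bonds with the relief gained in the small ring.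

How high is the saddle point? A convention comes before any number: unless something else is named, an energy here is an electronic energy at ωB97M-V/def2-TZVP on geometries from B3LYP-D3(BJ)/def2-SVP in the gas phase, and a barrier is counted from the separated molecules. The calculation gives a barrier in electronic energy above the separated molecules at ωB97M-V/def2-TZVP//B3LYP-D3(BJ)/def2-SVP in the gas phase that comes to 9.4 kcal/mol. On the climb, the blind forecast of 8.0 kcal/mol for the barrier in electronic energy above the separated molecules at ωB97M-V/def2-TZVP//B3LYP-D3(BJ)/def2-SVP in the gas phase was 1.4 kcal/mol too low, which counts as a hit.

Where does the product lie? The computed result is a -62.5 kcal/mol reaction energy in electronic energy between the separate, relaxed molecules of the two sides at ωB97M-V/def2-TZVP//B3LYP-D3(BJ)/def2-SVP in the gas phase. The blind forecast of -52.0 kcal/mol for the reaction energy in electronic energy between the separate, relaxed molecules of the two sides at ωB97M-V/def2-TZVP//B3LYP-D3(BJ)/def2-SVP in the gas phase was 10.5 kcal/mol too high.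

What does the kind of energy do to this number? With vibrations in their ground state the same saddle point has a barrier in electronic energy with zero-point energy above the separated molecules at ωB97M-V/def2-TZVP//B3LYP-D3(BJ)/def2-SVP in the gas phase that comes to 10.6 kcal/mol. The next kind yields a barrier in enthalpy above the separated molecules at ωB97M-V/def2-TZVP//B3LYP-D3(BJ)/def2-SVP in the gas phase that comes to 10.0 kcal/mol. Then comes a barrier in free energy (harmonic, 1 atm) above the separated molecules at ωB97M-V/def2-TZVP//B3LYP-D3(BJ)/def2-SVP in the gas phase that comes to 22.2 kcal/mol. Treating the low modes differently leads to a barrier in free energy (low modes after Grimme, 1 atm) above the separated molecules at ωB97M-V/def2-TZVP//B3LYP-D3(BJ)/def2-SVP in the gas phase that comes to 22.8 kcal/mol.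

Which standard state is meant? For a dissolved species the standard state of a free energy is a fixed molar concentration and not the pressure of an ideal gas. For that standard state the saddle point has a barrier in free energy (harmonic, 1 M) above the separated molecules at ωB97M-V/def2-TZVP//B3LYP-D3(BJ)/def2-SVP in the gas phase that comes to 20.3 kcal/mol.

From where is the count taken? The two partners can meet in a complex ahead of the saddle point, and from there the calculation finds a barrier in electronic energy above the complex of the two partners at ωB97M-V/def2-TZVP//B3LYP-D3(BJ)/def2-SVP in the gas phase that comes to 13.2 kcal/mol.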